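`O=c1o[cH:5][cH:1][cH:3][c:9]1F.C[C:4]#[C:7]Br>>C[C:4]1=[C:7](Br)[C@:9]2(F)C(=O)O[C@H:5]1[CH:1]=[CH:3]2`

`O=c1o[cH:5][cH:1][cH:3][c:9]1F.CO[C:7]#[C:4]C>>CO[C:7]1=[C:4](C)[C@H:5]2OC(=O)[C@:9]1(F)[CH:3]=[CH:1]2`

Each of the two reactions drawn here, read from left to right, is a Diels-Alder reaction of a 2-pyrone with an alkyne.

One group changes between the two drawings: C7 of the alkyne carries a bromine atom in the bromo member and a methoxy group, joined through its oxygen, in the methoxy member. The rest is shared. The other alkyne carbon, C4, carries a methyl group. The pyrone is the same molecule in each member: a six-membered ring of one oxygen and five carbons, with the carbonyl carbon bonded to the ring oxygen and to C9, which bears the fluorine. C5 stands on the other side of the ring oxygen, and C5, C1 and C3 each carry a hydrogen. Two new bonds form, C9-C7 and C5-C4, and no bond is drawn breaking. Within the pyrone, C3-C1 rises to a double bond, while C9-C3 and C1-C5 drop to single bonds. C7-C4, the alkyne triple bond, ends as a double bond. The changed group stands directly on C7, an atom that gains a bond. Each product is a bridged bicyclic lactone with C9 and C5 as bridgeheads, linked by three bridges: the carbonyl carbon with the ring oxygen, C3 with C1, and C7 with C4.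

The geometries come from B3LYP-D3(BJ)/def2-SVP for both kinds of energy, the harmonic frequencies from the same level; the level and the medium stay the same throughout: B3LYP-D3(BJ)/def2-SVP, in the gas phase; a barrier means, for both members, the height above the separated molecules; gaps of 1.0 kcal/mol or less are left uncalled; to get the zero-point-corrected energy, the harmonic vibrations' zero-point energy is added to the electronic energy.

The barriers in electronic energy are 18.1 kcal/mol for the bromo member and 16.1 kcal/mol for the methoxy member; the gap is 2.0 kcal/mol, and the lower barrier is the methoxy member's.

In the zero-point-corrected energy the calculation gives 18.8 kcal/mol for the bromo member and 17.1 kcal/mol for the methoxy member; between the two lies a gap of 1.7 kcal/mol, the methoxy member being the lower.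

The barriers move by +0.7 kcal/mol for the bromo member and by +1.0 kcal/mol for the methoxy member between electronic energy and the zero-point-corrected energy; the gap between the two, counted as the methoxy member's barrier less the bromo member's, changes from -2.0 kcal/mol to -1.7 kcal/mol, by 0.3 kcal/mol.

Over 550 counted pairs, made of 320 reactions of this class, by size, the median move is 0.7 kcal/mol for a barrier and 0.2 kcal/mol for a gap, and eight gaps of ten move by 0.3 kcal/mol or less; of the 355 pairs whose gap is called in electronic energy, the order in the zero-point-corrected energy is the same in 347, the reverse in none and too close to call in 8; this pair is among those counted.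

As for a further pair of this class, the gap in electronic energy stands for the gap in the zero-point-corrected energy, give or take 0.3 kcal/mol in eight cases of ten; the barriers themselves move at least twice as far: 0.7 kcal/mol in the median against 0.2 kcal/mol; these numbers are on the change of the kind of energy alone, not on how true the harmonic treatment is.

Here the gap moves by 0.3 kcal/mol, which is within the allowance of 0.3 kcal/mol; the order of the two holds, with the methoxy member the lower in electronic energy as in the zero-point-corrected energy.

How often such an estimate holds was counted on some computed cases of the class; for further cases it may hold less often.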